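Two bonds are at issue in `CC(N(C[CH:5]=[CH2:7])c1c([N+]([O-])=O)cc(C(=O)OC)c([c:3]1)OC1CCCC1)=O>>c1(cc(c([c:3]2c1N(C[CH:5][CH2:7]2)C(=O)C)OC1CCCC1)C(OC)=O)[N+]([O-])=O`: C7-C3 and C7-C5. C7-C3 forms, and C7-C5 turns into a single bond. Read left to right, the step is a six-membered ring closure by an aryl radical on an allyl group. As drawn, C3 is a ring carbon with no substituent of its own. One neighbour of C3 bears the cyclopentyloxy group; the other bears the nitrogen, which carries the acetyl group and the allyl chain. The ester group stands on the ring carbon beside the cyclopentyloxy group, and the nitro group on the ring carbon beside the nitrogen. In the allyl chain, C7 is the terminal methylene carbon and C5 is the carbon joined to the methylene on nitrogen. In the product, C7 is bonded to C3 and C5 is the carbon drawn as the radical centre. Three questions stay open from the drawing alone. How far apart are C7 and C3 at the saddle? How much has C7-C5 changed there, set beside the reactant and the product? And how high does the barrier lie, and where does the step finish?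

The optimised saddle point has C7-C3 measuring 2.28 Å in the transition state and a C7-C5 distance of 1.35 Å at the saddle. For C7-C5 the comparison is a C7-C5 distance of 1.32 Å at the reactant end of the path and a C7-C5 distance of 1.49 Å at the path's end. For the new bond the calculation returns C7-C3 at 1.51 Å at the end of the path. Turning to the energy, values are gas-phase electronic energy, counted from the starting minimum. The energies and structures were taken from the neural network potential OrbMol v2. This step has a barrier of 6.7 kcal/mol. The calculation assigns it a -33.8 kcal/mol reaction energy from one end of the path to the other. The barrier is that of a single initial conformer. The potential stands in for ωB97M-V with def2-TZVPD.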